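`FC(F)(F)[C:7]#[N+:1][O-:6].C/[CH:9]=[CH:2]\Cl`

The ring in which the bonds change has five atoms: C7, N1 and O6 come from one molecule, C2 and C9 from the other. The three-atom unit belongs to `[O-:6][N+:1]#[C:7]C(F)(F)F`, in which C7 is triple-bonded to N1. N1 bears a formal positive charge, and O6, bound to N1 and to nothing else, bears a formal negative charge. A trifluoromethyl group stands on C7, the far end of the unit from O6. The two-atom unit is the carbon-carbon double bond of `C/[CH:9]=[CH:2]\Cl`, drawn as the (Z) isomer. C9 carries a methyl group and one hydrogen; C2 carries a chlorine atom and one hydrogen. Each reacting end of the three-atom unit thus meets a substituted alkene carbon.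

The new bond C7-C2 forms between the carbon bearing the trifluoromethyl group and the carbon bearing chlorine. The new bond O6-C9 forms between the terminal oxygen and the carbon bearing the methyl group. In the same step, C7-N1 drops to a double bond and C2-C9 drops to a single bond, and the formal charges on N1 and O6 are gone.

The product, `C[C@@H:9]1[O:6][N:1]=[C:7](C(F)(F)F)[C@@H:2]1Cl`, is a five-membered ring of one oxygen, one nitrogen and three carbons. Read round the ring, the atoms run O6, N1, C7, C2, C9 and back to O6. The trifluoromethyl group remains on C7, which is now the ring carbon double-bonded to N1 and carries no hydrogen. The chlorine remains on C2 and the methyl group on C9, so these two groups stand on neighbouring ring carbons, and C9 is the ring carbon bound to oxygen. C2 and C9 each keep their hydrogen, and both are drawn as stereocentres.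

As drawn, this reaction is a 1,3-dipolar cycloaddition of a nitrile oxide to an alkene; a card of that class is counted over 43 such reactions that we have computed ourselves, each with a path that joins its two ends; all of them pair a nitrile oxide with a (Z)-1,2-disubstituted alkene, and vary in the group on the nitrile oxide's carbon and in the (Z) group across the double bond from the methyl group. Energies are electronic energies at ωB97M-V/def2-TZVP//B3LYP-D3(BJ)/def2-SVP in the gas phase; a barrier counts from the separated molecules. On the card the middle eight tenths of the barriers run from 7.0 kcal/mol to 14.9 kcal/mol, around a median of 10.3 kcal/mol. How far such an estimate carries, the members show: left out in turn and given the median of the others, they are missed by 2.7 kcal/mol on the mean; for 37% of them the estimate lies within two kcal/mol. The card's estimate for this reaction, made without it, comes to 10.2 kcal/mol. Calculated, the barrier is 13.7 kcal/mol. Against the card's middle eight tenths this barrier lies inside the span. The estimate came out 3.5 kcal/mol too low, a miss larger than the card's mean error of 2.7 kcal/mol. At the saddle point, for C7-C2 eight of ten of the card's reactions have 2.18 Å to 2.34 Å, the card estimates 2.25 Å, and the calculation gives 2.19 Å; for O6-C9 eight of ten of the card's reactions have 2.32 Å to 2.65 Å, the card estimates 2.48 Å, and the calculation gives 2.41 Å. The saddle point is early, judged by how far the bond changes have come.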